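Which bonds change when the two molecules below combine, and how high is the barrier of the step? In `c1ccc([C:9]([CH:4]=[C:6]=[O:5])=[O:2])cc1.CCO[C:3]#[CH:8]>>CCO[c:3]1[o:2][c:9](-c2ccccc2)[cH:4][c:6](=[O:5])[cH:8]1`, a phenyl group sits on C9 and an ethoxy group sits on C3. The step drawn here, read from left to right, is a [4+2] cycloaddition of an alpha-oxoketene with an alkyne to a 4H-pyran-4-one. The ketene partner, `[O:5]=[C:6]=[CH:4][C:9](=[O:2])c1ccccc1`, offers a chain of four atoms: the ketone oxygen O2, the ketone carbon C9, C4, which bears one hydrogen, and the ketene carbon C6, which bears O5 through a double bond. C4 therefore stands between the ketone carbon and the ketene carbon. The alkyne, `[CH:8]#[C:3]OCC`, has a triple bond with two different ends: C3 bears the oxygen of the ethoxy group, and C8 bears one hydrogen. Two bonds form, and each joins an end of the chain to an end of the alkyne. O2 meets the ethoxy-bearing carbon, so O2-C3 is a new bond. The ketene carbon meets the hydrogen-bearing carbon, so C6-C8 is a new bond. Nothing leaves: every atom of both molecules is found again in the product. The other drawn changes are changes of bond order. O2-C9 drops to a single bond, and C4-C6 drops to a single bond. C9-C4 rises to a double bond, and C3-C8 drops from a triple to a double bond. What is new in `CCO[c:3]1[cH:8][c:6](=[O:5])[cH:4][c:9](-c2ccccc2)[o:2]1` is a six-membered ring holding O2 as its one ring oxygen, with the ethoxy group on C3, the phenyl group on C9 and O5 as a ketone oxygen on C6. Electronic energies in the gas phase, barriers from the separated molecules; both levels on geometries from B3LYP-D3(BJ)/def2-SVP. This step's barrier reads 2.1 kcal/mol at B3LYP-D3(BJ)/def2-SVP and 5.3 kcal/mol at B3LYP-D3(BJ)/def2-TZVP, a move by +3.2 kcal/mol. The 127 steps of its class computed alike show +3.4 kcal/mol in the median for that change, eight of ten between +2.9 kcal/mol and +4.1 kcal/mol: this step lies inside that span. A next step of this class computed alike: its barrier at B3LYP-D3(BJ)/def2-SVP plus the class's median, give or take 0.7 kcal/mol, is what to expect at B3LYP-D3(BJ)/def2-TZVP: it held in eight of ten or more of these steps. For this step the sum is 5.5 kcal/mol and the barrier at B3LYP-D3(BJ)/def2-TZVP 5.3 kcal/mol: 0.2 kcal/mol apart, within the allowance; taken as it is, the barrier at B3LYP-D3(BJ)/def2-SVP misses that at B3LYP-D3(BJ)/def2-TZVP by 3.2 kcal/mol; this step is one of the 127 steps counted.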